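`[H]/N=[C:4](/C)[NH2:9].[H]/[N:3]=[C:8](/C)N`

Which bonds among C4, C8, N3 and N9 have to be made and broken in `[H]/N=[C:4](/C)[NH2:9].[H]/[N:3]=[C:8](/C)N>>[H]/N=[C:4](/C)[C@@:8](C)(N)[NH:3][NH2:9]`? The steps classed with this one are steps that start from two molecules, taken from a public data set and computed anew; they share one pattern of bonds with it: a carbon-carbon bond forms, a nitrogen-nitrogen bond forms, a carbon-nitrogen bond breaks and a carbon-nitrogen double bond becomes a single bond. In the steps of one class the same bonds change and the same ones share an atom; the members have at most 10 non-hydrogen atoms.

What are the two molecules? Both are acetamidine, and the labels mark different atoms in each copy. In one copy they mark the central carbon C4 and its amino nitrogen N9; C4 also bears a methyl group and a double bond to an imine nitrogen that carries one hydrogen. In the other copy they mark the central carbon C8 and its imine nitrogen N3; C8 also bears a methyl group and an amino group, and N3 carries one hydrogen.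

Which bonds change at these atoms? C8-C4 forms between the two central carbons. N3-N9 forms between the imine nitrogen of one molecule and the amino nitrogen of the other. C4-N9 breaks, and C8-N3 drops to a single bond. At the saddle point the reacting atoms form a ring of four atoms: C4, C8, N3 and N9.

What does each reacting atom bear in the product? C4 bears C8, a methyl group and its imine nitrogen. C8 is a stereocentre with C4, N3, a methyl group and an amino group. N3 bears C8, N9 and one hydrogen, and N9 ends the chain with two hydrogens.

One level throughout, B3LYP-D3(BJ)/def2-SVP, gas phase, geometries and harmonic frequencies included; in this class two molecules meet at the saddle point; each barrier is taken from the separated molecules. Vibrations keep half a quantum each even at absolute zero: the zero-point energy; its change on the way to the saddle point goes into the barrier. In electronic energy the barrier is 88.4 kcal/mol, with zero-point energy 89.6 kcal/mol: this step's correction comes to +1.2 kcal/mol. 44 steps of the class are counted: their median correction is +0.7 kcal/mol, and four of five run from 0.0 kcal/mol to +1.3 kcal/mol; this step's correction lies inside that range. Adding 0.7 kcal/mol to the electronic barrier of each of these steps gave the one with zero-point energy to within 0.7 kcal/mol in at least four cases in five: the margin to keep. On this step the rule predicts 89.1 kcal/mol, the calculation finds 89.6 kcal/mol, 0.5 kcal/mol away, inside the margin.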